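The forecaster thought first of a five-membered ring coming apart into two fragments. That much can be read from the drawing. In `C[CH:2]1[NH:3][NH:9][CH2:1][CH:5]1C` the ring holds C1, C5, C2, N3 and N9. C5-C1 breaks and C2-N3 breaks. C2 and C5, each bearing a methyl group, leave as `C/C=C\C`, and N3, N9 and C1 leave as `[H]/[N:3]=[NH+:9]/[CH2-:1]`, drawn with a positive formal charge on N9 and a negative one on C1.

What would one have to know to name a barrier from this alone? The forecaster reasoned that two single bonds are given up and that the three-atom fragment would be costly. It reasoned that the negative end is a methylene carbon with no group to steady it. The methyl groups on the alkene carbons were expected to help the new double bond only weakly. The forecaster concluded that the step should cost much energy overall, and that the transition state should therefore look like the fragments and come late. On the geometry, the forecaster pictured both breaking bonds stretched beyond their ring values. It reasoned that the carbon-carbon contact would be the tighter of the two, so the carbon-nitrogen gap should be the wider one.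

Now to what the calculation gives, question by question. Does the ring open in a single event? According to the calculation, the path runs in one stage, and the saddle point has a single imaginary frequency of 378i cm-1. How long are the two bonds to begin with? The ring shows C5-C1 at 1.56 Å at the reactant end of the path and C2-N3 at 1.47 Å. Where do they stand at the top? The saddle point shows 2.32 Å for C5-C1 and 2.28 Å for C2-N3 at the transition state.

Lengths alone do not say how much bonding is left, and for that a definition is needed: by bond order is meant the Wiberg bond order in the IAO basis, by charge the IAO charge, at B3LYP-D3(BJ)/def2-SVP. With it, the calculation finds that the bond order of C5-C1 at the transition state, 0.31, and that of C2-N3, 0.31, are about the same. Measured as progress, on average the two breaking bonds stand at 69% of their change in bond order at the transition state. What of the bonds that stay? The alkene carbons are joined by C5-C2 with a bond order of 1.57, and the three-atom fragment holds C1-N9 with a bond order of 1.37 and N3-N9 with a bond order of 1.28. Is charge gathering on the ends of that fragment? The calculation puts a charge of -0.23 e on C1 and a charge of -0.44 e on N3.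

Only now does the height come into question, and a convention has to be fixed for it: barriers are counted from the minimum at the reactant end of the path; unless something else is named they are given in electronic energy, in the gas phase, at ωB97M-V/def2-TZVP//B3LYP-D3(BJ)/def2-SVP. How much does the whole step cost? The calculation gives a reaction energy of 47.0 kcal/mol in electronic energy between the minima at the two ends of the path at ωB97M-V/def2-TZVP//B3LYP-D3(BJ)/def2-SVP in the gas phase. How high is the top, and how much depends on the functional? The answer of the calculation is that on this one geometry the barrier in electronic energy above the minimum at the reactant end of the path in the gas phase comes to 52.2 kcal/mol at B3LYP-D3(BJ)/def2-SVP, 59.5 kcal/mol at M06-2X/def2-TZVP and 61.2 kcal/mol at ωB97M-V/def2-TZVP.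

What remains is to go through the items one at a time. On the position of the saddle point: the blind forecast that the transition state would be late holds: the saddle point is late. On the carbon-carbon distance: the blind forecast of 2.20 Å for C5-C1 at the transition state came out 0.12 Å too short, which counts as a hit. On the carbon-nitrogen distance: the forecast of 2.25 Å for C2-N3 came out 0.03 Å too short, which counts as a hit. On the barrier: the blind forecast of 42.0 kcal/mol for the barrier in electronic energy above the minimum at the reactant end of the path at ωB97M-V/def2-TZVP//B3LYP-D3(BJ)/def2-SVP in the gas phase came out 19.2 kcal/mol too low.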